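I read the drawing. `[CH2:4]=[CH:5]CN(C(Nc1c(cccc1)Cl)=O)c1[c:7]cc(cc1Cl)Oc1ncnc(c1/C=N/OC)N>>N1(C(=O)Nc2ccccc2Cl)C[C@@H:5]([c:7]2cc(Oc3c(c(ncn3)N)/C=N/OC)cc(Cl)c21)[CH2:4]`

C7 is the radical carbon of the chlorinated ring. Next to it sits the ring carbon that holds the nitrogen. That nitrogen carries the allyl group and a carbonyl group, and the carbonyl leads on to a second nitrogen with a chlorophenyl ring. The chlorine of the radical's ring stands on the other neighbour of the nitrogen-bearing carbon. In the allyl group, C5 is the inner alkene carbon and C4 is the terminal methylene.

Now the bonds. C5-C7 forms. C4-C5 turns into a single bond. I count the new ring: C7, the nitrogen-bearing carbon, the nitrogen, the allyl methylene and C5. That makes five atoms. C4 stays outside the ring, and the product is drawn with the radical there.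

The drawing shows an attack of an aryl radical on an allyl group that makes a five-membered ring.

I have two questions. How long is the forming bond at the transition state? Does C4-C5 there look like the double bond of the reactant or the single bond of the product?

I take the pictures in turn. The reactant has C4-C5 measuring 1.32 Å in the path's first minimum. The transition state has a C5-C7 length of 2.32 Å in the transition state and C4-C5 measuring 1.34 Å in the transition structure. The product has C5-C7 of length 1.52 Å at the product end and C4-C5 measuring 1.48 Å at the end of the path.

Now the energy. How large is the barrier? For the energies, gas-phase electronic energy is meant, measured from the minimum at the start of the path. Energies and structures rest on OrbMol v2, which is a neural network potential. The calculation gives this ring closure a barrier that comes to 3.5 kcal/mol. The path was traced from one starting conformer.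

One question remains: where does the step finish? For the product, I find a reaction energy that comes to -34.3 kcal/mol from start to end of the path. The potential approximates ωB97M-V/def2-TZVPD.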